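The reaction `Br[C:5]#[N+:6][O-:7].CS/[CH:8]=[CH:1]/C>>CS[C@@H:8]1[O:7][N:6]=[C:5](Br)[C@H:1]1C` joins `[O-:7][N+:6]#[C:5]Br` to `C/[CH:1]=[CH:8]/SC`. The bromine sits on C5, the atom of the C5, N6, O7 chain that bonds to C1, and a methyl group sits on C1. The methylthio group sits on C8, the alkene carbon that bonds to O7. C5-C1 and O7-C8 are the two new bonds. The product `CS[C@@H:8]1[O:7][N:6]=[C:5](Br)[C@H:1]1C` holds a ring of five atoms: C1, C5, N6, O7 and C8. The comparison partner `C/[CH:1]=[CH:8]/C` has a methyl group on C8 in place of the methylthio group, and the bromine-bearing partner stays the same. The change stands directly on an atom that gains a bond.

From these structures the forecaster reasoned that C5 would be the electrophilic end of the dipole and O7 the nucleophilic end. It judged a methyl group on C8 to be a weak donor and a methylthio group a stronger one. It reasoned that the sulfur lone pair would conjugate into the alkene and would make C1 the electron-rich carbon. That conjugation should strengthen the frontier-orbital interaction with the dipole. The forecaster argued that the same conjugation would stabilise the reactant alkene, and that part of the gain would be lost as C8 pyramidalised. It expected the donor effect to prevail and the methylthio member to have the lower barrier, and it guessed a figure for the gap. Unless the sentence names something else, read every energy as electronic energy at ωB97M-V/def2-TZVP on geometries from B3LYP-D3(BJ)/def2-SVP in the gas phase and every barrier as measured from the separated molecules. The blind forecast that the methylthio member would have the lower barrier holds: the barrier in electronic energy above the separated molecules at ωB97M-V/def2-TZVP//B3LYP-D3(BJ)/def2-SVP in the gas phase for the methyl member, 10.9 kcal/mol, is higher than that for the methylthio member, 8.7 kcal/mol. On the size of the gap, the blind forecast of 2.0 kcal/mol for the gap by which the methylthio member would lie below the other, both barriers taken in electronic energy above the separated molecules at ωB97M-V/def2-TZVP//B3LYP-D3(BJ)/def2-SVP in the gas phase, came out 0.2 kcal/mol too small, which counts as a hit. In the calculation, the barrier in electronic energy above the separated molecules at ωB97M-V/def2-TZVP//B3LYP-D3(BJ)/def2-SVP in the gas phase of the methylthio member lies 2.2 kcal/mol below that of the methyl member.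

Attention then moves to the two transition states, each with a ring of five reacting atoms. By bond order is meant the Wiberg bond order in the IAO basis, by charge the IAO charge, at B3LYP-D3(BJ)/def2-SVP. For the position along the path, the transition state is early in both members. The varied group stands on C8, and O7-C8 is the bond that forms there. At C8 itself, the charge on C8 at the transition state of the methylthio member, -0.24 e, is more negative than that at the transition state of the methyl member, -0.09 e. At O7, the partner atom of that bond, the charge on O7 at the transition state of the methyl member, -0.32 e, is more positive than that at the transition state of the methylthio member, -0.35 e. C5-C1 is the other new bond. The two members are about the same in the mean share of their change in bond order that the two forming bonds have made, the charge on C5 and the charge on C1, all at the transition state. How evenly the two bonds change is a separate matter: the synchronicity at the transition state of the methylthio member, 0.72, is smaller than that at the transition state of the methyl member, 0.86. At the end of the step, the reaction energy in electronic energy between the separate, relaxed molecules of the two sides at ωB97M-V/def2-TZVP//B3LYP-D3(BJ)/def2-SVP in the gas phase for the methyl member, -59.5 kcal/mol, and that for the methylthio member, -58.7 kcal/mol, are about the same. For the barriers once more, the barrier in electronic energy above the separated molecules at B3LYP-D3(BJ)/def2-SVP in the gas phase for the methyl member, 5.9 kcal/mol, is higher than that for the methylthio member, 2.6 kcal/mol.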